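Which bonds have to be made and broken in `C[C:2](C)=[CH2:6].[H]/[N:1]=[CH:3]\C[CH2:5]N>>C[C:2](C)([NH:1][CH:3]1C[CH:5]1N)[CH3:6]`? Reading the two sides, C6-H5 forms, C3-C5 forms and C2-N1 forms, while C5-H5 breaks. C3-N1 drops to a single bond, and C2-C6 drops to a single bond. What does that ask of the atoms? H5 leaves C5 for C6, and N1 ends up on C2, the carbon that carries two methyl groups. C3-C5 closes a three-membered ring with the methylene carbon that lay between those two atoms. At the saddle point the reacting atoms N1, C2, C6, H5, C5 and C3 form a ring of six atoms.

What has to be known before a barrier for this step can be read at all? To begin with, where the structures come from. The saddle point and the minima on both sides were optimised at B3LYP-D3(BJ)/def2-SVP in the gas phase, and every other level here is a single point on those geometries. A barrier is always a barrier at some level, so a careful reader asks two things. How far does the number differ from level to level? And how high is it at each one?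

Any answer needs a convention: energies are given in electronic energy at B3LYP-D3(BJ)/def2-SVP in the gas phase, unless something else is named, and a barrier is counted from the separated molecules.

What does B3LYP/def2-SVP do to the barrier of this step? Set against B3LYP-D3(BJ)/def2-SVP, B3LYP/def2-SVP//B3LYP-D3(BJ)/def2-SVP raises the barrier, counted from the separated molecules, by 8.6 kcal/mol, both in electronic energy in the gas phase. What does M06-2X/def2-TZVP do? Set against B3LYP-D3(BJ)/def2-SVP, M06-2X/def2-TZVP//B3LYP-D3(BJ)/def2-SVP raises the barrier, counted from the separated molecules, by 11.9 kcal/mol, both in electronic energy in the gas phase. And what of ωB97M-V/def2-TZVP, the remaining level? Set against B3LYP-D3(BJ)/def2-SVP, ωB97M-V/def2-TZVP//B3LYP-D3(BJ)/def2-SVP raises the barrier, counted from the separated molecules, by 13.8 kcal/mol, both in electronic energy in the gas phase.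

Shifts are differences, and the height itself is still open. What does the calculation report at each level, taken in the order used above? The reference value is a 50.6 kcal/mol barrier in electronic energy above the separated molecules at B3LYP-D3(BJ)/def2-SVP in the gas phase. Next comes a 59.2 kcal/mol barrier in electronic energy above the separated molecules at B3LYP/def2-SVP//B3LYP-D3(BJ)/def2-SVP in the gas phase. The third value is a 62.6 kcal/mol barrier in electronic energy above the separated molecules at M06-2X/def2-TZVP//B3LYP-D3(BJ)/def2-SVP in the gas phase. The remaining value is a 64.4 kcal/mol barrier in electronic energy above the separated molecules at ωB97M-V/def2-TZVP//B3LYP-D3(BJ)/def2-SVP in the gas phase.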